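Which groups sit on or next to the reacting atoms in `C[C:7](=[CH2:1])[C-:9](c1ccoc1)[N+:6](C)=[CH2:8]>>C[C:7]1=[C:9](c2ccoc2)[N:6](C)[CH2:8][CH2:1]1`?

As drawn, from left to right, this step is a 1,5-electrocyclisation of a C-vinyl azomethine ylide.

You can read the answer off the drawing. C9 carries the formal negative charge and a furan ring, and it is bonded to both N6 and C7. N6 carries the formal positive charge and a methyl group, and it is double-bonded to C8. C7 carries a methyl group and is double-bonded to C1. What sits at C1 and C8, the two atoms that meet? Each is a methylene end with two hydrogens and no other substituent. Which bonds must change? One bond forms, C8-C1, and it closes a five-membered ring. C9-C7 rises to a double bond. N6-C8 drops to a single bond, and C7-C1 drops to a single bond as well. What do you have at the end? The product, `C[C:7]1=[C:9](c2ccoc2)[N:6](C)[CH2:8][CH2:1]1`, is neutral, with no formal charge on C9 or N6.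

Every barrier is taken from the reactant at its lowest located minimum; nothing was optimised in a solvent model: the gas-phase geometries are kept, and the energy in such a model is computed on them as they are; barriers are told in electronic energy, at B3LYP-D3(BJ)/def2-SVP.

In a conductor-like polarizable continuum model of acetonitrile this step's barrier is 9.0 kcal/mol; in the SMD (solvation model based on density) continuum model of acetonitrile it is 8.6 kcal/mol, and the shift is -0.4 kcal/mol.

Among the steps counted for the class, 169 in all, the median of the shifts is -0.5 kcal/mol, and -0.6 kcal/mol to -0.3 kcal/mol is the span of eight in ten; this step belongs to those counted and lies within that span.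

For a further step that belongs to this class, the barrier in the conductor-like model of acetonitrile less 0.5 kcal/mol serves as the estimate of the one in the SMD model of acetonitrile, the margin being 0.2 kcal/mol (so far does the span reach from its median); the margin takes up the spread of the shift: how near a continuum model comes to a real solvent is another matter.

Carried out on this step, the rule gives 9.0 kcal/mol less 0.5 kcal/mol, that is 8.5 kcal/mol, while the SMD model of acetonitrile gives 8.6 kcal/mol, and that leaves 0.1 kcal/mol, inside the margin; the barrier in the conductor-like model of acetonitrile, left as it is, lies 0.4 kcal/mol from the value computed in the SMD model of acetonitrile.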